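`[CoH:1]<-1(<-[CH2:6]=[CH:4]1CN1/C(=N/N=C/c2occc2)SCC1=O)(<-[C-]#[O+])(<-[P:5](c1ccccc1)(c1ccccc1)c1ccccc1)<-[C-:3]#[O+]`

The organic partner in your question is a terminal alkene, held side-on on Co1 through C4 and C6; C4 carries a methylene group on the nitrogen of a five-membered ring that holds sulfur and a ring carbonyl, and that ring bears an azine chain ending in a furan. Here is the step you asked about: `[CoH:1]<-1(<-[CH2:6]=[CH:4]1CN1/C(=N/N=C/c2occc2)SCC1=O)(<-[C-]#[O+])(<-[P:5](c1ccccc1)(c1ccccc1)c1ccccc1)<-[C-:3]#[O+]>>[Co:1](<-[C-]#[O+])([C@@H:4](CN1/C(=N/N=C/c2ccco2)SCC1=O)[CH3:6])(<-[P:5](c1ccccc1)(c1ccccc1)c1ccccc1)<-[C-:3]#[O+]`. The change drawn is an insertion of an alkene into a cobalt-hydrogen bond that gives the branched alkyl. The ligands on Co1 at the start include triphenylphosphine and two carbon monoxide ligands, and H1 is bonded there as well. The source of both geometries and energies is OrbMol v2, a neural network potential; OrbMol v2 approximates ωB97M-V/def2-TZVPD, and a small network taught at this level on similar steps corrected both geometries and energies. C6-H1 forms while Co1-H1 and Co1-C6 turn into an agostic contact. At the start P5 stands beside H1 on Co1, and at the end it still stands beside H1.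

The forecaster was given the drawing, the kind of step, the method and a note on the starting form, but no number. The forecaster reasoned that the metal gave up the hydride bond and the hold on C6 and gained only the bond to C4, leaving an electron-short alkyl. It judged the step roughly thermoneutral to mildly uphill, unless a carbon-hydrogen bond of the new methyl group leaned back onto the vacant site. It expected the secondary carbon with its heterocyclic arm to add some strain beside the phosphine, and it reasoned that the carbonyl ligands made the hydride less eager to migrate, with the phosphine offsetting this a little. It charged to the barrier the rotation of the alkene into line with the cobalt-hydrogen bond, which lost back-donation, yet it judged hydrogen migration intrinsically easy and settled on a moderate barrier. At the transition state it expected a bridging hydrogen still nearer the metal, with the new carbon-hydrogen contact well short of complete.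

Gas-phase electronic energy is meant, measured from the first minimum. This step has an 8.2 kcal/mol barrier. A single initial conformer stands behind the barrier. The end lies 1.9 kcal/mol below the start. On the barrier the forecaster offered 12.0 kcal/mol, which is 3.8 kcal/mol too high. The guess for the end minus the start, 3.0 kcal/mol, came out 4.9 kcal/mol too high.

Where does the hydrogen go? C6-H1 is 1.67 Å at the saddle and 1.17 Å in the second minimum. The guess for C6-H1 in the transition structure, 1.65 Å, ended up 0.02 Å too short. At the saddle point the angle Co1-H1-C6 comes to 83°. How does the metal let it go? In the first minimum Co1-H1 is 1.47 Å, at the transition state 1.49 Å, in the second minimum 1.73 Å. The forecast of 1.54 Å for Co1-H1 at the saddle point turned out 0.05 Å too long. And the alkene carbons? Co1-C6 is 2.06 Å in the first minimum, 2.09 Å in the transition state and 2.20 Å in the second minimum. C4-C6 measures 1.41 Å at the transition state, against 1.39 Å in the first minimum and 1.50 Å in the second minimum. Co1-C4 goes from 2.05 Å at the saddle point to 1.96 Å in the second minimum. The alkene starts turned across the bond from Co1 to H1 and has not fully lined up at the saddle point. At the end H1 and C6 are held by Co1 in an agostic contact, which the drawing omits. And the other ligands? Co1-P5 passes from 2.18 Å in the first minimum to 2.21 Å in the transition structure and to 2.22 Å in the second minimum. Co1-C3 runs from 1.81 Å through 1.78 Å in the transition state to 1.75 Å.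

Which conditions stand behind all this? All three points were computed as singlets. Electronic energies contain no zero-point energy, while a hydrogen moves in this step. Forms with the ligands rearranged were not computed. No other reactive group of the molecule was examined. Only this one step of the cycle was computed. The calculation did not choose which carbon ends on cobalt; the drawing set it.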